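Two bonds have to be made in the step `C[C:2](C)=[S+:3][O-:6].c1cncc([C:8]#[CH:1])c1>>C[C:2]1(C)[S:3][O:6][C:8](c2cccnc2)=[CH:1]1`: C2-C1 and O6-C8. The step drawn here, read from left to right, is a 1,3-dipolar cycloaddition of a sulfine (a thiocarbonyl oxide) to an alkyne. As drawn, no bond has to be broken outright. C2-S3 drops to a single bond. C1-C8, the triple bond of the alkyne, stands as a double bond in the ring. S3-O6 is drawn single on both sides, and the drawn structures say nothing further on that bond.

The sulfine `C[C:2](C)=[S+:3][O-:6]` carries two methyl groups on C2; S3 bears the formal positive charge and O6 the formal negative one. The alkyne `[CH:1]#[C:8]c1cccnc1` has a hydrogen on C1 and a pyridine ring on C8. C2, S3 and O6 form a chain of three atoms, and the two ends of that chain meet the two carbons of the triple bond, C2 at C1 and O6 at C8. The product `C[C:2]1(C)[CH:1]=[C:8](c2cccnc2)[O:6][S:3]1` holds a ring of five atoms, C2, S3, O6, C8 and C1 in that order, with both methyl groups still on C2, the pyridine ring still on C8 and the hydrogen still on C1. The formal charges on S3 and O6 are gone in that drawing.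

Three questions stand open. Where along the path does the transition state lie? How high is it? And do C2-C1 and O6-C8 change together, or one after the other?

Two conventions apply to all that comes next. The bond orders are of Wiberg's kind, in the IAO basis. Barriers are counted from the complex of the two partners; unless something else is named they are given in electronic energy, in the gas phase, at B3LYP-D3(BJ)/def2-SVP.

The distances to watch along the path are those of the two new bonds, each with its bond order beside it. At 24% of the stretch of the path in which the bonds change the electronic energy at B3LYP-D3(BJ)/def2-SVP in the gas phase is 20.2 kcal/mol above the complex of the two partners, with C2-C1 at 2.21 Å (bond order 0.27), O6-C8 at 2.46 Å (0.15).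

The next thing to look for is the saddle point. The transition state comes at 33% of the stretch of the path in which the bonds change. Judged by how far the bond changes have come, the transition state is early. At that saddle point the question turns to the two new bonds. At the transition state, C2-C1 is further along than O6-C8. The calculation assigns this saddle point a barrier in electronic energy above the complex of the two partners at B3LYP-D3(BJ)/def2-SVP in the gas phase that comes to 21.3 kcal/mol. Right beside it stands a barrier in electronic energy above the complex of the two partners at ωB97M-V/def2-TZVP//B3LYP-D3(BJ)/def2-SVP in the gas phase that comes to 28.7 kcal/mol.

Then the sequence of the two new bonds, taken over the whole stretch. Along the path the bonds change in one stage. Along the path O6-C8 lags behind C2-C1. C2-C1 is half changed at 38% of the stretch of the path in which the bonds change, and O6-C8 is half changed at 60% of that stretch.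

What remains to look at is the close of that stretch, where the two distances and their bond orders can be read once more. At 100% of the stretch of the path in which the bonds change the electronic energy at B3LYP-D3(BJ)/def2-SVP in the gas phase is 34.5 kcal/mol below the complex of the two partners, with C2-C1 at 1.55 Å (bond order 0.98), O6-C8 at 1.46 Å (0.97). The point at 100% of that stretch is not the path's end: its energy stands 16.5 kcal/mol above the minimum at the product end of the path. The step has a reaction energy in electronic energy between the minima at the two ends of the path at B3LYP-D3(BJ)/def2-SVP in the gas phase that comes to -51.0 kcal/mol. The def2-SVP basis is too small for the bonds of oxidised sulfur. With the geometries unchanged, a better level, ωB97M-V/def2-TZVP, gives this step a reaction energy of -42.9 kcal/mol.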